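`Fc1ccc([C:4]#[N+:8][CH2-:2])cc1.C=[C:1]=[CH2:3]`

Two new bonds have to be made in this step, C4-C1 and C2-C3, and nothing has to be pulled off either partner. C1-C3 drops to a single bond. Here is the reaction as drawn: `Fc1ccc([C:4]#[N+:8][CH2-:2])cc1.C=[C:1]=[CH2:3]>>C=[C:1]1[C:4](c2ccc(F)cc2)=[N:8][CH2:2][CH2:3]1`. As drawn, from left to right, this step is a 1,3-dipolar cycloaddition of a nitrile ylide to an alkene.

Take the nitrile ylide, `[CH2-:2][N+:8]#[C:4]c1ccc(F)cc1`. C4 carries the ring with the fluorine on it, and it is tied to N8 by a triple bond. N8 has the formal positive charge. C2 is a methylene carbon on N8, and it has the formal negative charge. The other partner, `C=[C:1]=[CH2:3]`, is three carbons in a row joined by two double bonds. C1 is the central carbon, and C3 is one of the two methylene ends. So the ylide brings two ends, C4 and C2, with N8 between them, and the other partner brings two neighbours, C1 and C3. C4 goes onto the central carbon C1, and C2 goes onto the end carbon C3. The unlabelled methylene end stays out of the new bonds and stays double-bonded to C1.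

The product, `C=[C:1]1[CH2:3][CH2:2][N:8]=[C:4]1c1ccc(F)cc1`, has a five-membered ring. That ring holds one nitrogen and four carbons, with a methylene group attached to it by a double bond. In the ring, C4 keeps the aryl group and has a double bond to N8. C2 and C3 end up as neighbouring methylene carbons. N8 has no formal charge there, and neither has C2.

Numbers need a footing. The level is B3LYP-D3(BJ)/def2-SVP in the gas phase, the energies are given in electronic energy and a barrier is counted from the complex of the two partners, unless something else is named. The bond orders are of Wiberg's kind, in the IAO basis.

The two bonds to watch are C4-C1 and C2-C3. In the calculation, once 1% of the stretch of the path in which the bonds change lies behind, the electronic energy at B3LYP-D3(BJ)/def2-SVP in the gas phase has come to 6.8 kcal/mol above the complex of the two partners; C4-C1 measures 2.73 Å (bond order 0.05), C2-C3 measures 2.95 Å (0.05).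

Where does the transition state lie? The transition state comes at 31% of the stretch of the path in which the bonds change.

How high is that pass? The computed climb is a barrier that comes to 10.4 kcal/mol in electronic energy above the complex of the two partners at B3LYP-D3(BJ)/def2-SVP in the gas phase. Right beside it stands a barrier that comes to 12.6 kcal/mol in electronic energy above the complex of the two partners at ωB97M-V/def2-TZVP//B3LYP-D3(BJ)/def2-SVP in the gas phase.

How far have the two forming bonds come at that top? At the transition state the two forming bonds stand, on average, at 21% of their change in bond order; under 40% counts as early and over 60% as late, so it is early; the per cent of the stretch measures something else, the place on the way. The path has a single stage.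

The two bonds to watch are again C4-C1 and C2-C3. Then, on the computed path, once 98% of the stretch of the path in which the bonds change lies behind, the electronic energy at B3LYP-D3(BJ)/def2-SVP in the gas phase has come to 61.4 kcal/mol below the complex of the two partners; C4-C1 measures 1.65 Å (bond order 0.96), C2-C3 measures 1.73 Å (0.95). From the point at 98% of that stretch the energy has 17.3 kcal/mol yet to fall to the minimum at the product end of the path. The step has a reaction energy that comes to -78.7 kcal/mol in electronic energy between the minima at the two ends of the path at B3LYP-D3(BJ)/def2-SVP in the gas phase.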